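Both reactions join a substituted furan to the same partner, `CC(=O)/[CH:9]=[CH:8]/Cl`, and the furans `Cl[c:6]1[cH:2][cH:4][cH:3]o1` and `CC[c:6]1[cH:2][cH:4][cH:3]o1` differ in one group on C6, a ring carbon next to the oxygen. In the chloro member that group is a chlorine atom, and in the ethyl member it is an ethyl group. The group therefore sits directly on a reacting atom. The new bond C6-C8 forms there, to the carbon of the partner that bears chlorine. The other new bond, C3-C9, joins the second ring carbon next to the oxygen, which carries only hydrogen, to the partner's carbon that bears the acetyl group. C8-C9 drops to a single bond, and C2-C4 rises to a double bond. The reacting atoms form a ring of six atoms at the transition state, which in both members is exo and has the acetyl carbonyl group s-cis to the reacting double bond C8-C9.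

The forecaster reasoned that an ethyl group would raise the filled frontier orbital of the diene and make the ring more willing to push electrons toward the electron-poor partner. It argued that chlorine would drain the ring by its inductive pull and lower that orbital. The forecaster thought a penalty from the regiochemistry and from the new quaternary centre would trim the ethyl advantage. The forecaster expected the ethyl member to have the lower barrier, and it guessed a figure for the gap between the two.

What follows is electronic energy at ωB97M-V/def2-TZVP on geometries from B3LYP-D3(BJ)/def2-SVP in the gas phase wherever nothing else is named, with each barrier counted from the separated molecules. The blind forecast that the ethyl member would have the lower barrier holds: the barrier in electronic energy above the separated molecules at ωB97M-V/def2-TZVP//B3LYP-D3(BJ)/def2-SVP in the gas phase for the ethyl member, 18.2 kcal/mol, is lower than that for the chloro member, 19.8 kcal/mol. On the size of the difference, the blind forecast of 1.5 kcal/mol for the gap by which the ethyl member would lie below the other, both barriers taken in electronic energy above the separated molecules at ωB97M-V/def2-TZVP//B3LYP-D3(BJ)/def2-SVP in the gas phase, came out 0.1 kcal/mol too small, which counts as a hit. Set directly side by side in the calculation, the barrier in electronic energy above the separated molecules at ωB97M-V/def2-TZVP//B3LYP-D3(BJ)/def2-SVP in the gas phase of the chloro member lies 1.6 kcal/mol above that of the ethyl member.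

The atom that carries the change is C6. By bond order is meant the Wiberg bond order in the IAO basis, by charge the IAO charge, at B3LYP-D3(BJ)/def2-SVP. At that atom, the charge on C6 at the transition state of the ethyl member, 0.21 e, is more positive than that at the transition state of the chloro member, 0.16 e. Around it, the two members are about the same in the mean share of their change in bond order that the two forming bonds have made, the charge on C3, the charge on C8 and the charge on C9, all at the transition state. How evenly do C6-C8 and C3-C9 change? The synchronicity at the transition state of the chloro member, 0.84, is larger than that at the transition state of the ethyl member, 0.77. At the transition state of the ethyl member, C6-C8 is further along than C3-C9. Along the reaction path, the transition state is central in both members. At the end of the step, the reaction energy in electronic energy between the separate, relaxed molecules of the two sides at ωB97M-V/def2-TZVP//B3LYP-D3(BJ)/def2-SVP in the gas phase for the ethyl member, -15.0 kcal/mol, and that for the chloro member, -16.0 kcal/mol, are about the same. For the method that supplied the geometries, the barrier in electronic energy above the separated molecules at B3LYP-D3(BJ)/def2-SVP in the gas phase for the chloro member, 16.4 kcal/mol, is higher than that for the ethyl member, 14.7 kcal/mol.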